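`CC(=O)O[C:1]1=[C:4](C)[O:9][C:3](=[O:7])[C:5]1=[O:10]`

O9-C3 and C3-C5 are the two bonds that break in `CC(=O)O[C:1]1=[C:4](C)[O:9][C:3](=[O:7])[C:5]1=[O:10]`, and no new bond forms between atoms that were apart. The ring as drawn has five atoms: C1, C4, O9, C3 and C5. With both bonds gone, C3 and O7 leave as carbon monoxide, `[C-]#[O+]`, and the open chain `CC(=O)O[C:1](=[C:5]=[O:10])[C:4](C)=[O:9]` stays behind. In the same step O9-C4 rises to a double bond, C1-C4 drops to a single bond, C5-C1 rises to a double bond and C3-O7 rises to a triple bond. The acetate oxygen stays on C1 and the methyl group stays on C4.

Open questions for me: how high is the saddle point of this step, what does the whole step cost, and how far do those numbers differ from level to level?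

The saddle point and the minima on both sides were optimised at B3LYP-D3(BJ)/def2-SVP, and every other level here is a single point on those geometries. For these notes, energies are given in electronic energy at B3LYP-D3(BJ)/def2-SVP in the gas phase, unless something else is named, and a barrier is counted from the reactant at its lowest located minimum. The calculation gives a barrier of 31.1 kcal/mol in electronic energy above the reactant at its lowest located minimum at B3LYP-D3(BJ)/def2-SVP in the gas phase. For the whole step there is a reaction energy in electronic energy between the separate, relaxed molecules of the two sides at B3LYP-D3(BJ)/def2-SVP in the gas phase that comes to 27.3 kcal/mol.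

Now the functional stays and the basis set changes. This single point has a barrier of 27.5 kcal/mol in electronic energy above the reactant at its lowest located minimum at B3LYP-D3(BJ)/def2-TZVP//B3LYP-D3(BJ)/def2-SVP in the gas phase. Beside it stands a reaction energy in electronic energy between the separate, relaxed molecules of the two sides at B3LYP-D3(BJ)/def2-TZVP//B3LYP-D3(BJ)/def2-SVP in the gas phase that comes to 20.3 kcal/mol. Going from B3LYP-D3(BJ)/def2-SVP to B3LYP-D3(BJ)/def2-TZVP//B3LYP-D3(BJ)/def2-SVP, in electronic energy in the gas phase, lowers the barrier, counted from the reactant at its lowest located minimum, by 3.6 kcal/mol.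

Next come two levels that share another functional and differ in basis set. The first of them has a barrier of 32.7 kcal/mol in electronic energy above the reactant at its lowest located minimum at M06-2X/6-31G(d)//B3LYP-D3(BJ)/def2-SVP in the gas phase. The step as a whole then has a reaction energy in electronic energy between the separate, relaxed molecules of the two sides at M06-2X/6-31G(d)//B3LYP-D3(BJ)/def2-SVP in the gas phase that comes to 25.7 kcal/mol. Going from B3LYP-D3(BJ)/def2-SVP to M06-2X/6-31G(d)//B3LYP-D3(BJ)/def2-SVP, in electronic energy in the gas phase, raises the barrier, counted from the reactant at its lowest located minimum, by 1.6 kcal/mol.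

The second of the pair has a barrier of 31.5 kcal/mol in electronic energy above the reactant at its lowest located minimum at M06-2X/def2-TZVP//B3LYP-D3(BJ)/def2-SVP in the gas phase. With it goes a reaction energy in electronic energy between the separate, relaxed molecules of the two sides at M06-2X/def2-TZVP//B3LYP-D3(BJ)/def2-SVP in the gas phase that comes to 20.6 kcal/mol. Going from B3LYP-D3(BJ)/def2-SVP to M06-2X/def2-TZVP//B3LYP-D3(BJ)/def2-SVP, in electronic energy in the gas phase, moves the barrier, counted from the reactant at its lowest located minimum, by 0.4 kcal/mol, which counts as about the same.

One more functional remains, on the basis set of the geometry's own level. Its single point has a barrier of 36.3 kcal/mol in electronic energy above the reactant at its lowest located minimum at ωB97X-D/def2-SVP//B3LYP-D3(BJ)/def2-SVP in the gas phase. For the whole step it has a reaction energy in electronic energy between the separate, relaxed molecules of the two sides at ωB97X-D/def2-SVP//B3LYP-D3(BJ)/def2-SVP in the gas phase that comes to 29.3 kcal/mol. Going from B3LYP-D3(BJ)/def2-SVP to ωB97X-D/def2-SVP//B3LYP-D3(BJ)/def2-SVP, in electronic energy in the gas phase, raises the barrier, counted from the reactant at its lowest located minimum, by 5.2 kcal/mol.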